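Notes to self, starting with the drawing: `Fc1c(F)c(F)c([C:9]#[N+:6][CH-:7][C:5](C2CC2)=[O:2])c(F)c1F>>Fc1c(F)c(F)c(-[c:9]2[o:2][c:5](C3CC3)[cH:7][n:6]2)c(F)c1F`. C9 carries a phenyl ring with five fluorines and sits in a triple bond to N6, which has the formal plus charge. N6 is joined to C7, a carbon with one hydrogen and the formal minus charge. Next to C7 stands C5, which holds a cyclopropyl group and the carbonyl oxygen O2. As drawn, from left to right, this step is a ring closure of a C-acyl nitrile ylide to an oxazole. The product is a five-membered ring.

Bookkeeping: C9-O2 is the one new bond to make, and no bond has to break. The drawing changes around it too: C5-O2 drops to a single bond, C7-C5 rises to a double bond, and C9-N6 goes from triple to double.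

Open questions. How far apart are O2 and C9 at the saddle point? How much of the new bond exists there, and where do the other three bonds stand? Does charge move between O2 and C9 on the way up? How high is the climb, and where does the step end?

Distance comes first: the optimised saddle point has C9-O2 at 2.50 Å at the transition state, against C9-O2 at 1.37 Å at the product end of the path. The charges are IAO charges and the bond orders are of Wiberg's kind, in the IAO basis, at B3LYP-D3(BJ)/def2-SVP. C9-O2 has made 10% of its change in bond order at the transition state. The saddle point carries a C9-O2 bond order of 0.16. The other three bonds show a C5-O2 bond order of 1.65, a C7-C5 bond order of 1.13 and a C9-N6 bond order of 2.03. This is an early transition state.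

On charge, the oxygen end shows O2 with a charge of -0.46 e at the reactant end of the path and then O2 with a charge of -0.46 e at the transition state. The carbon end shows C9 with a charge of 0.03 e at the reactant end of the path and then C9 with a charge of 0.09 e at the transition state.

Now the height. What follows is free energy (harmonic, 1 M) at ωB97M-V/def2-TZVP on geometries from B3LYP-D3(BJ)/def2-SVP in the gas phase, with each barrier counted from the reactant at its lowest located minimum, wherever nothing else is named. The calculation puts the step at a 2.8 kcal/mol barrier at ωB97M-V/def2-TZVP//B3LYP-D3(BJ)/def2-SVP in the gas phase, in free energy (harmonic, 1 M), above the reactant at its lowest located minimum. What does a continuum of acetonitrile do to that climb? The barrier, counted from the reactant at its lowest located minimum, rises by 1.4 kcal/mol on the way from the gas phase into the SMD (solvation model based on density) continuum model of acetonitrile, at B3LYP-D3(BJ)/def2-SVP, in electronic energy. Last question, the end of the step: it closes with a reaction energy of -41.0 kcal/mol at ωB97M-V/def2-TZVP//B3LYP-D3(BJ)/def2-SVP in the gas phase, in free energy (harmonic, 1 M), between the reactant and the product, each at its lowest located minimum.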